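Here is the step, colleague: `BrC1=C[C@H]2[C@@H](c3ccccc3)C[C@@H]1[C@]1(CO1)[C:6]2=[O:3].[FeH2:9]<-1<-2(<-[P:1](C)(C)CC[NH:7]1CC[P:4]2(C)C)<-[C-]#[O+]>>[FeH+:9]<-1<-2(<-[C-]#[O+])<-[P:4](CC[NH:7]2CC[P:1]1(C)C)(C)C.BrC1=C[C@H]2[C@@H](c3ccccc3)C[C@@H]1[C@]1(CO1)[C@@H:6]2[O-:3]`

Behind both geometries and energies stands OrbMol v2, which is a neural network potential.

Start at the bromine on the alkene of the bridged carbon cage. Walk along the ring past the carbon bearing the phenyl group, then on to the spiro carbon of the epoxide. That carbon is bonded to C6, the ketone carbon, which carries O3. Now leave the cage for its partner, where Fe9 holds H9a and H9b. The ligands of Fe9 at the start include carbon monoxide and an amine pincer with two dimethylphosphino arms. P1 and P4 each reach N7 through a chain of carbons, N7 sits on Fe9, and H7 sits on N7.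

The change drawn is a hydride transfer from iron to a carbonyl carbon, which gives an ion pair.

By the drawing, C6-H9b forms while Fe9-H9b breaks. The bromine, the phenyl group and the epoxide stay in place throughout the drawn change.

The drawing leaves some questions open. How far has H9b travelled at the saddle point? Is O3 already in contact with H7 there? Does H9b lose all contact with Fe9 after the step? Does H7 stay on N7, and do the ions drift apart?

At the start the two molecules form one complex. All three points were computed with paired spins, as a singlet.

Now the saddle point. C6-H9b reads 1.73 Å at the transition state. Fe9-H9b comes to 1.63 Å at the saddle point. O3···H7 is 2.37 Å at the transition state. At the transition state N7-H7 is 1.02 Å. At the transition state O3-C6 is 1.23 Å. At the transition state Fe9-H9a stands at 1.55 Å. Fe9-N7 is 2.07 Å in the transition state. At the transition state Fe9-P1 reads 2.17 Å. Fe9-P4 is 2.20 Å at the saddle point.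

Now the far end of the step. The drawing leaves it out, but at the end H9b is still held by Fe9 as well. At the end H7 is still on N7 and holds O3, and the two ions lie together as a pair. No bond lengths are given for the start and the end, as too few were checked.

On to the energies.

OrbMol v2 was fitted to ωB97M-V/def2-TZVPD; a small network taught at this level on similar steps corrected its electronic energies.

The electronic energies hold no zero-point energy, while a hydrogen moves in this step.

Energies are gas-phase electronic energy, counted from the first minimum.

The transfer of H9b needs a climb of 4.2 kcal/mol to the saddle point.

The start is one located arrangement of the partners, in one conformer, which need not be the lowest.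

The step ends 4.8 kcal/mol below its start.

The remaining steps of the cycle were left out.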